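`C[C:4](=[O:9])[O:1][C@@H:3](c1cccc(C#N)c1)[CH3:2]`

Take H2-O9, H2-C2 and C3-O1: these are the bonds to be made and broken in the step in front of you, `C[C:4](=[O:9])[O:1][C@@H:3](c1cccc(C#N)c1)[CH3:2]>>C[C:4]([OH:9])=[O:1].N#Cc1cccc([CH:3]=[CH2:2])c1`. As drawn, from left to right, this step is an ester pyrolysis (syn elimination of an acid from a carboxylic or carbonic ester). What do you have on the left? An acetate ester, `C[C:4](=[O:9])[O:1][C@H:3]([CH3:2])c1cccc(C#N)c1`. Its carbonyl carbon C4 carries a methyl group, the double-bonded oxygen O9 and the ester oxygen O1. O1 leads on to C3, and C3 bears one hydrogen, the methyl carbon C2 and a benzene ring with a cyano group meta to C3. What do you have on the right? Two separate molecules: acetic acid, `C[C:4](=[O:1])[OH:9]`, and `[CH2:2]=[CH:3]c1cccc(C#N)c1`, a styrene with a cyano group at the meta position. Which bond is new? H2-O9 forms, as H2 passes from C2 to O9, and H2-C2 breaks. Where does the ester come apart? C3-O1 breaks, and that separates the two products. What of the bonds between the other reacting atoms? C2-C3 rises to a double bond, which gives the vinyl group. At C4, O1-C4 rises to a double bond and C4-O9 drops to a single bond. O9 ends as the hydroxyl oxygen of the acid, and O1 as its carbonyl oxygen. At the transition state, the reacting atoms O9, C4, O1, C3, C2 and H2 form a ring of six atoms. By reaction energy is meant the difference between the separate, relaxed molecules of the two sides; the comparison is of electronic energies in the gas phase; the geometries come from B3LYP-D3(BJ)/def2-SVP and stay the same at both levels. This step's reaction energy reads 19.5 kcal/mol at B3LYP-D3(BJ)/def2-SVP and 14.7 kcal/mol at B3LYP-D3(BJ)/def2-TZVP; that is a shift of -4.8 kcal/mol. For this class (220 counted steps), the median shift is -5.3 kcal/mol and eight of ten fall between -6.3 kcal/mol and -4.7 kcal/mol; among those counted, this step lies inside that span. For a further step in this class, the reaction energy at B3LYP-D3(BJ)/def2-TZVP is estimated as the one at B3LYP-D3(BJ)/def2-SVP less 5.3 kcal/mol, with a margin of 1.0 kcal/mol, that span's farthest reach from its median; such a margin covers the move from one level to the other and says nothing of the error left at the second. For this step the rule yields 19.5 kcal/mol less 5.3 kcal/mol, that is 14.2 kcal/mol, where B3LYP-D3(BJ)/def2-TZVP gives 14.7 kcal/mol; 0.5 kcal/mol apart, inside the margin.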